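`C[C:7]#[CH:1].C1CCC([S:5][OH:4])C1>>C/[CH:7]=[CH:1]/[S@:5](C1CCCC1)=[O:4]`

`C[C:7]#[CH:1].C[Si](C)(C)C[S:5][OH:4]>>C[Si](C)(C)C[S@@:5](/[CH:1]=[CH:7]/C)=[O:4]`

Read from left to right, both reactions drawn here are of one class: each is a syn addition of a sulfenic acid to an alkyne over five centres, giving the vinyl sulfoxide.

The single change between the two structures is the group on S5. The cyclopentyl member carries a saturated ring of five carbon atoms, joined to S5 through one ring carbon. The (trimethylsilyl)methyl member carries a methylene carbon there, and that carbon is bonded to a silicon atom bearing three methyl groups. The alkyne partner is propyne in both members: C1 is the terminal carbon and bears one hydrogen, while C7 bears the methyl group. In each sulfenic acid, S5 is bonded to O4, and O4 is bonded to H4. In both reactions, two bonds form and one breaks: C7-H4 forms, C1-S5 forms, and O4-H4 breaks. The varied group therefore sits directly on S5, an atom that gains a bond, and its own bond to S5 stays in place. Each product is a vinyl sulfoxide. C1 and C7 are joined by a double bond, with the former H4 on C7. S5 is doubly bonded to O4 and also bonded to C1 and to the varied group.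

Both members' barriers are counted from the separated molecules; electronic energy and the gas phase apply to every barrier here; one set of geometries, from B3LYP-D3(BJ)/def2-SVP, serves both levels; which barrier is the lower is said only for gaps over 1.0 kcal/mol.

At B3LYP-D3(BJ)/def2-SVP the barrier is 11.1 kcal/mol for the cyclopentyl member and 9.6 kcal/mol for the (trimethylsilyl)methyl member: the (trimethylsilyl)methyl member has the lower barrier, by 1.5 kcal/mol.

For the cyclopentyl member the barrier at B3LYP-D3(BJ)/def2-TZVP is 12.8 kcal/mol, for the (trimethylsilyl)methyl member it is 11.5 kcal/mol; the (trimethylsilyl)methyl member's is the lower by 1.3 kcal/mol.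

From B3LYP-D3(BJ)/def2-SVP to B3LYP-D3(BJ)/def2-TZVP the cyclopentyl member's barrier moves by +1.7 kcal/mol and the (trimethylsilyl)methyl member's by +1.9 kcal/mol: the gap (the (trimethylsilyl)methyl member's barrier less the cyclopentyl member's) goes from -1.5 kcal/mol to -1.3 kcal/mol and so moves by 0.2 kcal/mol.

Over 212 counted pairs, made of 169 reactions of this class, the same change of level moves a barrier by 1.8 kcal/mol in the median and a pair's gap by 0.3 kcal/mol, sizes without sign; eight of ten gaps move by 0.6 kcal/mol or less; among the 99 pairs with a called gap at B3LYP-D3(BJ)/def2-SVP the order is the same at B3LYP-D3(BJ)/def2-TZVP for 86, the other way round for none and too close to call for 13; this pair is among those counted.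

If a further pair of this class is in question, take the gap at B3LYP-D3(BJ)/def2-SVP as the estimate of the gap at B3LYP-D3(BJ)/def2-TZVP, usually to within 0.6 kcal/mol; a barrier by itself moves by 1.8 kcal/mol in the median, at least twice as far as a gap (0.3 kcal/mol); how true either level is lies outside these numbers.

This pair's own move of the gap, 0.2 kcal/mol, lies within the 0.6 kcal/mol that covers eight cases of ten; and the order stands: the lower barrier is the (trimethylsilyl)methyl member's at B3LYP-D3(BJ)/def2-SVP and at B3LYP-D3(BJ)/def2-TZVP.

How often such an estimate holds was counted on some computed cases of the class; for further cases it may hold less often.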